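Bonds to make and rework, by label, in `CC(=O)/[CH:2]=[N+:7](/C)[O-:4].COC[C:6]#[CH:3]>>COC[C:6]1=[CH:3][C@@H:2](C(C)=O)[N:7](C)[O:4]1`: C2-C3 and O4-C6 form, C2-N7 drops to a single bond, and C3-C6 drops to a double bond.

The step drawn here, read from left to right, is a 1,3-dipolar cycloaddition of a nitrone to an alkyne.

The nitrone partner: C2 bears one hydrogen and an acetyl group, and it is double-bonded to N7. N7 carries a methyl group and O4, with a formal positive charge on N7 and a formal negative charge on O4. So the reacting unit of this molecule is the chain C2, N7, O4, with C2 and O4 as its two ends. The acetyl group hangs on C2 through its carbonyl carbon, and its carbon-oxygen double bond is drawn the same on both sides.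

The alkyne partner has a terminal triple bond between C3 and C6. C3 is the end carbon and bears one hydrogen. C6 bears a methoxymethyl group: a methylene joined to an ether oxygen, with a methyl group on that oxygen. The drawing fixes which end goes where: C2 bonds to C3, the end with the hydrogen, and O4 bonds to C6, the end with the methoxymethyl group.

New in the product is a five-membered ring, running C2, C3, C6, O4, N7, with its one double bond between C3 and C6. C2 now bears hydrogen, the acetyl group, C3 and N7, and it is drawn as a stereocentre of one defined configuration. C3 keeps its hydrogen, C6 bears O4 and the methoxymethyl group, and N7 and O4 are neutral, with the methyl group still on N7.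

On geometries from B3LYP-D3(BJ)/def2-SVP throughout: electronic energies in the gas phase, with barriers from the separated molecules. At B3LYP-D3(BJ)/def2-SVP this step's barrier is 6.2 kcal/mol, at B3LYP-D3(BJ)/def2-TZVP 10.4 kcal/mol: a move by +4.2 kcal/mol. Its class, 194 steps computed alike, has a median of +4.6 kcal/mol for that change, with eight of ten from +3.8 kcal/mol to +5.4 kcal/mol: this step lies inside that span. What to allow for on a next step of this class computed alike: 0.8 kcal/mol around the barrier at B3LYP-D3(BJ)/def2-SVP with the class's median added, as in eight of ten or more of these steps. This step's own sum, 10.8 kcal/mol, misses its barrier at B3LYP-D3(BJ)/def2-TZVP by 0.4 kcal/mol: within the allowance; with nothing added the two barriers lie 4.2 kcal/mol apart; this step is one of the 194 steps counted.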